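The first thought on seeing the structures goes to the charges: `c12c(-c3ccccc3)cccc1O[C@@H]([C@@H]1CCC[N:9]1C)CO2.[CH3:5][Br:2]>>[C@H]1([C@@H]2CCC[N+:9]2(C)[CH3:5])COc2c(cccc2O1)-c1ccccc1.[Br-:2]`. The drawing shows a substitution of halide by a tertiary amine. The substrate has N9 in a five-membered ring, bonded to three carbons. The ring carbon next to N9 bears a six-membered ring with two oxygens, and that ring is fused to a benzene ring carrying a phenyl group. The bromomethane is the methyl carbon C5 bonded to bromine. Both partners are neutral as drawn. In the product N9 bears a positive charge and a second methyl group, and bromide stands as the anion. N9-C5 forms and C5-Br2 breaks.

The forecaster reasoned that two neutral partners would have to become an ion pair. It argued that attraction within the pair would have to pay for this separation of charge. It expected that cost to raise the barrier. The forecaster judged that the methyl carbon would be open to attack. It argued that the aryl groups and ether oxygens should help carry the developing charge, which is probably mistaken, as saturated carbons separate them from N9. It expected that supposed help to lower the barrier somewhat. The forecaster pictured a late transition state because charge would have to build up substantially before the energy turned over. It expected C5-Br2 to be stretched clearly beyond its normal length. It expected the forming N9-C5 bond to be longer than the final bond and to be well developed.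

Behind coordinates and energies stands the neural network potential OrbMol v2. The measure is gas-phase electronic energy, from the complex of both partners, if nothing else is said. In the calculation the step carries a 24.5 kcal/mol barrier. The blind forecast of 20.0 kcal/mol for the barrier was 4.5 kcal/mol too low. The path began from a single initial conformer.

Now for the geometry of the saddle point. GFN2-xTB supplied both the charges and the Wiberg bond orders. The computed structure shows N9-C5-Br2 at 179° at the saddle. The two changing bonds carry an N9-C5 bond order of 0.39 at the transition state and a C5-Br2 bond order of 0.56. The nitrogen side shows N9-C5 of length 1.49 Å at the product end and N9-C5 at 1.94 Å at the transition state. The forecast of 2.08 Å for N9-C5 ended up 0.14 Å too long. On the bromine side the computation finds C5-Br2 of length 1.94 Å at the reactant end, then C5-Br2 at 2.46 Å in the transition state. The guess of 2.45 Å for C5-Br2 was 0.01 Å too short. The potential was trained to match ωB97M-V in def2-TZVPD.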